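A: Look at which groups flank the reacting atoms in `C/[CH:3]=[CH:6]\[CH2:1][O:7]/[CH:9]=[CH:5]/c1ccc(F)cc1>>C[C@@H:3]([CH:6]=[CH2:1])[C@H:5](c1ccc(F)cc1)[CH:9]=[O:7]`. A methyl group sits on C3, the fluorophenyl ring sits on C5, and C1 is a methylene group bonded to the ether oxygen O7.

B: Which bonds have to change?

A: C5-C3 forms and O7-C1 breaks. C9-O7 and C1-C6 each rise to a double bond, while C5-C9 and C6-C3 each drop to a single bond. As drawn, from left to right, this step is a Claisen-type [3,3]-sigmatropic rearrangement of an allyl vinyl or allyl aryl ether, sulfide or amine. At the transition state the reacting atoms form a ring of six atoms, in a chair.

B: What would one expect from the structures alone?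

A: The forecaster pictured a concerted step with no intermediate. It reasoned that the aryl group conjugates with the vinyl ether double bond and stabilises the reactant. Part of that conjugation should be given up at the transition state, and that should raise the barrier a bit. The aryl group should also stabilise the partial radical or polarised character developing on C5. The forecaster concluded that these two effects would largely offset each other. The methyl group was thought to matter little.

B: And the overall energy change?

A: The forecaster reasoned that trading a carbon-carbon pi bond and a carbon-oxygen single bond for a carbon-oxygen pi bond and a carbon-carbon single bond would pay strongly. Lost conjugation of the aryl group should temper that gain.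

B: What does the calculation say?

A: The level is ωB97M-V/def2-TZVP//B3LYP-D3(BJ)/def2-SVP in the gas phase, the energies are given in electronic energy and a barrier is counted from the reactant at its lowest located minimum, unless something else is named. The climb comes out as a barrier of 30.9 kcal/mol at ωB97M-V/def2-TZVP//B3LYP-D3(BJ)/def2-SVP in the gas phase, in electronic energy, above the reactant at its lowest located minimum. The blind forecast of 26.0 kcal/mol for the barrier in electronic energy above the reactant at its lowest located minimum at ωB97M-V/def2-TZVP//B3LYP-D3(BJ)/def2-SVP in the gas phase proved 4.9 kcal/mol too low.

B: Now add the zero-point energy.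

A: Next comes a barrier of 29.5 kcal/mol at ωB97M-V/def2-TZVP//B3LYP-D3(BJ)/def2-SVP in the gas phase, in electronic energy with zero-point energy, above the reactant at its lowest located minimum.

B: And enthalpy?

A: The enthalpy of activation is the heat content of the transition state minus that of the reactant, with zero-point and thermal energy included. Computed, the step carries a barrier of 28.9 kcal/mol at ωB97M-V/def2-TZVP//B3LYP-D3(BJ)/def2-SVP in the gas phase, in enthalpy, above the reactant at its lowest located minimum.

B: Free energy?

A: The harmonic treatment brings a barrier of 32.3 kcal/mol at ωB97M-V/def2-TZVP//B3LYP-D3(BJ)/def2-SVP in the gas phase, in free energy (harmonic, 1 atm), above the reactant at its lowest located minimum. Its partner in the other standard state is a barrier of 32.3 kcal/mol at ωB97M-V/def2-TZVP//B3LYP-D3(BJ)/def2-SVP in the gas phase, in free energy (harmonic, 1 M), above the reactant at its lowest located minimum. Treating the low modes after Grimme yields a barrier of 30.9 kcal/mol at ωB97M-V/def2-TZVP//B3LYP-D3(BJ)/def2-SVP in the gas phase, in free energy (low modes after Grimme, 1 atm), above the reactant at its lowest located minimum. The last entry is a barrier of 30.9 kcal/mol at ωB97M-V/def2-TZVP//B3LYP-D3(BJ)/def2-SVP in the gas phase, in free energy (low modes after Grimme, 1 M), above the reactant at its lowest located minimum.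

B: Where does each count begin?

A: Every value so far starts at the reactant's lowest minimum. The minimum at the reactant end of the path is a separate starting point. Counted from there, the calculation finds a barrier of 29.9 kcal/mol at ωB97M-V/def2-TZVP//B3LYP-D3(BJ)/def2-SVP in the gas phase, in electronic energy, above the minimum at the reactant end of the path.

B: Where does the step lead?

A: The step shows a reaction energy of -9.2 kcal/mol at B3LYP-D3(BJ)/def2-SVP in the gas phase, in electronic energy, between the minima at the two ends of the path. The path ends with a reaction energy of -12.7 kcal/mol at ωB97M-V/def2-TZVP//B3LYP-D3(BJ)/def2-SVP in the gas phase, in electronic energy, between the minima at the two ends of the path. The reaction has a reaction energy of -15.6 kcal/mol at ωB97M-V/def2-TZVP//B3LYP-D3(BJ)/def2-SVP in the gas phase, in electronic energy, between the reactant and the product, each at its lowest located minimum. The blind forecast of -18.0 kcal/mol for the reaction energy in electronic energy between the reactant and the product, each at its lowest located minimum at ωB97M-V/def2-TZVP//B3LYP-D3(BJ)/def2-SVP in the gas phase proved 2.4 kcal/mol too low.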